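`COC(=O)[C:3]1=[C:7](c2ccccc2F)[N:1](C)[C:4](=[O:10])[C:5]1=[O:9]>>COC(=O)[C:3](/[C:7](c1ccccc1F)=[N:1]/C)=[C:5]=[O:9].[C-:4]#[O+:10]`

`COC(=O)[C:3]1=[C:7](c2c(F)c(F)c(F)c(F)c2F)[N:1](C)[C:4](=[O:10])[C:5]1=[O:9]>>COC(=O)[C:3](/[C:7](c1c(F)c(F)c(F)c(F)c1F)=[N:1]/C)=[C:5]=[O:9].[C-:4]#[O+:10]`

The two reactions shown share their class: either one, taken from left to right as drawn, is a loss of carbon monoxide from a pyrrole-2,3-dione to an imidoylketene.

The one change between the two: the group on C7 is a 2-fluorophenyl ring in the 2-fluorophenyl member and a pentafluorophenyl ring in the pentafluorophenyl member. Four ring positions that carry hydrogen in the 2-fluorophenyl member carry fluorine in the pentafluorophenyl member. The rest applies to both members. The left-hand side is one molecule with a five-membered ring. That ring runs N1, C4, C5, C3, C7 and back to N1. C4 and C5 are neighbouring ring carbonyl carbons, bearing O10 and O9. The right-hand side is two molecules: an open-chain imidoylketene and carbon monoxide, which consists of C4 and O10 alone. Two bonds are gone, N1-C4 and C4-C5, and the ring is gone with them. N1-C7 rises to a double bond. C5-C3 rises to a double bond, so C3, C5 and O9 make up the ketene unit. C3-C7 drops to a single bond. C4-O10 is drawn double on the left and triple on the right. The changed group sits directly on C7 on both sides, and C7 is an atom whose bonds change, through N1-C7 and C3-C7.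

Lower means more negative or less positive, and a lower member is named only where the two differ by more than 1.0 kcal/mol; for both members the reaction energy is taken between the separate, relaxed molecules of the two sides, right-hand side less left-hand side; the four reaction energies are electronic energies, computed for the gas phase; reactants and products keep the structures optimised at B3LYP-D3(BJ)/def2-SVP, at whichever level their energy is computed.

Taken at B3LYP/def2-SVP, the reaction energy is 35.1 kcal/mol in the 2-fluorophenyl member's case and 33.3 kcal/mol in the pentafluorophenyl member's; the pentafluorophenyl member's reaction energy is the lower of the two, by 1.8 kcal/mol.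

For the reaction energy at B3LYP-D3(BJ)/def2-SVP the calculation returns 39.1 kcal/mol for the 2-fluorophenyl member and 37.2 kcal/mol for the pentafluorophenyl member, so that the pentafluorophenyl member lies 1.9 kcal/mol lower.

Run the pentafluorophenyl member's reaction forwards and the 2-fluorophenyl member's backwards, on paper: the energy of that exchange is the pentafluorophenyl member's reaction energy less the 2-fluorophenyl member's.

Between B3LYP/def2-SVP and B3LYP-D3(BJ)/def2-SVP the shifts in reaction energy are +4.0 kcal/mol for the 2-fluorophenyl member, +3.9 kcal/mol for the pentafluorophenyl member; the difference reads -1.8 kcal/mol at B3LYP/def2-SVP and -1.9 kcal/mol at B3LYP-D3(BJ)/def2-SVP and so changes by 0.1 kcal/mol.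

In this class, where 252 pairs of 158 reactions are counted, this change of level shifts a reaction energy by 4.0 kcal/mol and the difference within a pair by 0.1 kcal/mol, median sizes; in eight pairs out of ten the difference changes by at most 0.3 kcal/mol; of 201 pairs with a lower member at B3LYP/def2-SVP, that member is still the lower at B3LYP-D3(BJ)/def2-SVP in 194, the other one in none, and the call is too close in 7; this pair is one of the pairs counted for the class.

For a pair of the class that was not counted, estimate the difference at B3LYP-D3(BJ)/def2-SVP by the one at B3LYP/def2-SVP; eight times out of ten the two lie within 0.3 kcal/mol; the ranking is kept in 194 of 201 ranked pairs; single reaction energies are shifted at least twice as much, 4.0 kcal/mol against 0.1 kcal/mol in the median; what is measured is the change of level, not the error of either level.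

In this pair the difference changes by 0.1 kcal/mol, within the rule's 0.3 kcal/mol; at B3LYP/def2-SVP as at B3LYP-D3(BJ)/def2-SVP, the lower reaction energy belongs to the pentafluorophenyl member.

How often such an estimate holds was counted on some computed cases of the class; for further cases it may hold less often.

B3LYP-D3(BJ)/def2-SVP puts the reaction energies too high: on the same geometries ωB97M-V/def2-TZVP gives +28.4 kcal/mol for the 2-fluorophenyl member and +26.2 kcal/mol for the pentafluorophenyl member.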